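Bonds to account for in `C1NCCC(C1)c1c(C)[c:3](ns1)[O-:6].c1([CH2:2][Br:9])ccc(F)cc1>>c1c(F)ccc([CH2:2][O:6][c:3]2nsc(c2C)C2CCNCC2)c1.[Br-:9]`: O6-C2 forms and C2-Br9 breaks. The step is a displacement of halide from an alkyl halide by an aryloxide.

Neighbours next, read off the drawing. O6 carries the formal negative charge and sits on C3. C3 is a ring carbon, bonded to the ring nitrogen and to the carbon bearing the methyl group. C2 is a methylene carbon holding two hydrogens, Br9 and the benzene ring, with fluorine para to C2. The substrate's five-membered ring has sulfur bonded to nitrogen, and it also carries a saturated six-membered ring with a nitrogen of its own. On the product side O6 links C3 to C2, and Br9 stands alone as bromide.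

Open questions for myself: how long are O6-C2 and C2-Br9 at the saddle? What bond order does each carry there? Does C3-O6 feel any of this? Which partner hands over charge?

Two lengths to anchor things: C2-Br9 at 1.99 Å at the reactant end, and O6-C2 at 1.46 Å at the product end. The structure between those two pictures has 2.09 Å for O6-C2 and 2.47 Å for C2-Br9 at the saddle point.

Now the bond orders, and a note for later: Wiberg bond orders and charges stem from GFN2-xTB. The calculation yields an O6-C2 bond order of 0.28 at the transition state and a C2-Br9 bond order of 0.48. The oxygen's other bond, drawn single on both sides, comes out with a C3-O6 bond order of 1.33.

On the charge question, the substrate has given up charge at the saddle point, and the fluorobenzyl bromide has taken up charge at the transition state.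

How high is the step? The origin of both geometries and energies is OrbMol v2, which is a neural network potential. Energies now: the scale is gas-phase electronic energy, from the complex of the two partners, except where stated. For this step the calculation returns a barrier that comes to 11.1 kcal/mol. A single starting conformer underlies the barrier. The potential aims to copy ωB97M-V in def2-TZVPD.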